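The bonds to make and break can be read off `C=C[C:2]#[N+:3][O-:5].C/[CH:9]=[N:8]/c1ccccc1>>C=C[C:2]1=[N:3][O:5][C@@H:9](C)[N:8]1c1ccccc1`: C2-N8 and O5-C9 are new, and you lose no bond outright. As drawn, from left to right, this step is a 1,3-dipolar cycloaddition of a nitrile oxide to an imine. What do you have on the left? One partner is the nitrile oxide: C2 carries a vinyl group and is triple-bonded to N3, N3 bears a formal positive charge, and O5, singly bonded to N3, bears a formal negative charge. The other partner is the imine: C9 carries a methyl group and a hydrogen, and N8, doubly bonded to C9, carries a phenyl ring. What do you have on the right? One molecule, a ring of five atoms in the order C2, N3, O5, C9, N8, and it bears no formal charges. C2-N3 is a double bond there, and N8-C9 drops to a single bond. Where does each reacting atom end up? C2 bears its vinyl group and has N8 as a new neighbour. N8 is bonded to three carbons: C2, C9 and the first carbon of the phenyl ring. C9 is a stereocentre, drawn in one configuration, bearing O5, N8, the methyl group and a hydrogen. Reaction energies are differences between the separate, relaxed molecules of the two sides; the energies are electronic, in the gas phase; the two levels differ in how the energy is computed, not in the structures: the geometries are those of B3LYP-D3(BJ)/def2-SVP. At B3LYP/def2-SVP this step's reaction energy is -30.2 kcal/mol; at B3LYP-D3(BJ)/def2-SVP it is -39.2 kcal/mol, a shift of -9.0 kcal/mol. Among the 74 steps counted for this class, the shift has a median of -7.3 kcal/mol, eight of ten from -8.3 kcal/mol to -5.7 kcal/mol; this step is among those counted and lies under that span. On a further step of the class, its reaction energy at B3LYP/def2-SVP less 7.3 kcal/mol stands for the one at B3LYP-D3(BJ)/def2-SVP, give or take 1.6 kcal/mol (how far that span reaches from its median); what the margin covers is the shift's spread among the counted steps, not the error of either level. For this step the rule yields -30.2 kcal/mol less 7.3 kcal/mol, that is -37.5 kcal/mol; the calculation at B3LYP-D3(BJ)/def2-SVP has -39.2 kcal/mol, 1.7 kcal/mol away, outside the margin.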